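`C[N-:1][N+:3]#[C:8]C(F)(F)F.C/[CH:9]=[CH:2]/C>>C[N:1]1[N:3]=[C:8](C(F)(F)F)[C@@H:9](C)[C@@H:2]1C`

`C[N-:1][N+:3]#[C:8]C(F)(F)F.CS(=O)(=O)/[CH:2]=[CH:9]/C>>CS(=O)(=O)[C@@H:2]1[N:1](C)[N:3]=[C:8](C(F)(F)F)[C@H:9]1C`

Read from left to right, both reactions drawn here are of one class: each is a 1,3-dipolar cycloaddition of a nitrile imine to an alkene.

In the methyl member and the methylsulfonyl member alike, the same nitrile imine reacts. Its chain of three heavy atoms runs from N1, which carries a methyl group and a formal negative charge, through N3, which carries a formal positive charge, to C8, which carries a trifluoromethyl group. N3 and C8 are drawn with a triple bond between them. The partner in each case is an alkene with a trans double bond between C9 and C2, and C9 bears a methyl group in both. Two bonds form, the same two in each member: C8-C9 forms between the carbon end of the nitrile imine and one alkene carbon, and N1-C2 forms between its nitrogen end and the other. C9-C2 drops to a single bond, and the products show a double bond between N3 and C8. The one group that is changed stands directly on C2, an atom that gains a bond: a methyl group in the methyl member, and a methylsulfonyl group, attached through sulfur, in the methylsulfonyl member. Each product is a five-membered ring of N1, N3, C8, C9 and C2, which keeps the methyl group on N1, the trifluoromethyl group on C8 and the methyl group on C9.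

For either member a barrier is the height above the separated molecules; the geometries come from B3LYP-D3(BJ)/def2-SVP for both levels; the numbers compared are electronic energies in the gas phase; a gap is called only where it is larger than 1.0 kcal/mol.

The barriers at M06-2X/def2-TZVP are 9.0 kcal/mol for the methyl member and 3.2 kcal/mol for the methylsulfonyl member: the methylsulfonyl member has the lower one, by 5.8 kcal/mol.

The methyl member's barrier stands at 7.3 kcal/mol and the methylsulfonyl member's at 2.4 kcal/mol at ωB97M-V/def2-TZVP, a gap of 4.9 kcal/mol with the methylsulfonyl member as the lower.

Going from M06-2X/def2-TZVP to ωB97M-V/def2-TZVP, the barrier of the methyl member moves by -1.7 kcal/mol, that of the methylsulfonyl member by -0.8 kcal/mol: the gap (the methylsulfonyl member's barrier less the methyl member's) goes from -5.8 kcal/mol to -4.9 kcal/mol and so moves by 0.9 kcal/mol.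

With 115 pairs of 134 reactions of this class counted, by size, the median move is 1.4 kcal/mol for a barrier and 0.2 kcal/mol for a gap, and eight gaps of ten move by 0.4 kcal/mol or less; the order that is called at M06-2X/def2-TZVP, in 83 pairs, stands at ωB97M-V/def2-TZVP in 81, is turned round in none and is too close to call in 2; the count holds this pair too.

Turning to a further pair of the class, the gap at M06-2X/def2-TZVP stands for the gap at ωB97M-V/def2-TZVP, give or take 0.4 kcal/mol in eight cases of ten; a single barrier is another matter: its median move, 1.4 kcal/mol, is at least twice the gap's, 0.2 kcal/mol; the 0.4 kcal/mol comes from the spread of the gaps' moves and holds nothing of the error of either level.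

This pair's gap moves by 0.9 kcal/mol, beyond the 0.4 kcal/mol that eight of ten keep; the pair's order holds: the methylsulfonyl member has the lower barrier at M06-2X/def2-TZVP and at ωB97M-V/def2-TZVP.

How often such an estimate holds was counted on some computed cases of the class; for further cases it may hold less often.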